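`C[CH-:2][NH+:1]=[O:3].[C-:5]#[O+:9]`

Two bonds have to be made here: C2-C5 forms and C5-O3 forms. No bond in the drawn structures is cut outright. The starting materials are `C[CH-:2][NH+:1]=[O:3]` and `[C-:5]#[O+:9]`, and the product is `C[CH:2]1[C:5](=[O:9])[O:3][NH:1]1`.

Reading the drawings is simple enough. In the three-atom partner, C2 carries a methyl group and a formal negative charge, N1 carries a hydrogen and a formal positive charge, and O3 is drawn with a double bond to N1. The other partner is just C5 and O9, drawn with a triple bond. In the product, C5 sits between C2 and O3, so a four-membered ring has closed, made up of C2, C5, O3 and N1. On the way N1-O3 drops to a single bond, and O9 ends up as the oxygen of a carbonyl group that hangs off the ring. One carbon atom, C5, takes both new bonds.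

That leaves a handful of things the drawings cannot tell. How high is the climb? Where on the path does the top lie? Do the bond changes come in one go, or in separate phases? And where do the atoms stand at the two ends of the stretch in which the bonds change?

Two conventions are needed to read what comes next. For the bonding, bond orders are Wiberg bond orders in the IAO basis and charges are IAO charges. For the energetics, energies are given in electronic energy at B3LYP-D3(BJ)/def2-SVP in the gas phase, unless something else is named, and a barrier is counted from the complex of the two partners.

Start at the reactant end and look at the two gaps that C5 has to close, the one to C2 and the one to O3. In the calculation, 3% into the stretch of the path in which the bonds change, the electronic energy at B3LYP-D3(BJ)/def2-SVP in the gas phase stands at 6.4 kcal/mol above the complex of the two partners; C2-C5 is 2.72 Å long (bond order 0.03), C5-O3 is 2.29 Å long (0.12).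

The next thing to ask about is the top of the hill. The computed path has a 28.2 kcal/mol barrier in electronic energy above the complex of the two partners at B3LYP-D3(BJ)/def2-SVP in the gas phase. A single-point check on the same geometries gives a 30.8 kcal/mol barrier in electronic energy above the complex of the two partners at ωB97M-V/def2-TZVP//B3LYP-D3(BJ)/def2-SVP in the gas phase.

Where is that summit on the way across? Along the reaction coordinate, the transition state comes at 55% of the stretch of the path in which the bonds change. In terms of the bonding, judged by how far the bond changes have come, the transition state is central.

Now the question of phases. The reacting atoms form a ring of four atoms at the transition state, and along the path the bonds change in one stage. For each new bond there is also a midpoint to note: C2-C5 is half changed at 61% of the stretch of the path in which the bonds change, and C5-O3 is half changed at 53% of that stretch.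

What remains is the product end. There the things to check are again the two contacts of C5 within the ring, and where the energy stands against the starting complex. At that end, 99% into the stretch of the path in which the bonds change, the electronic energy at B3LYP-D3(BJ)/def2-SVP in the gas phase stands at 1.2 kcal/mol below the complex of the two partners; C2-C5 is 1.70 Å long (bond order 0.84), C5-O3 is 1.39 Å long (1.03).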